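Start with me at the reactant end of the path, where no bond has begun to change. You have two separate molecules there, and the reaction as drawn runs from them to one product: `C/[N:6]=[N+:9](\C)[N-:1]C1CC1.C1C[CH:2]=[CH:7]O1>>C[N:6]1[N:9](C)[N:1](C2CC2)[C@@H:2]2CCO[C@H:7]12`. As drawn, from left to right, this step is a 1,3-dipolar cycloaddition of an azimine to an alkene.

So what do you have on the left? Take the azimine. It is a chain of three nitrogens, in the order N6, N9, N1. N6 carries a methyl group and is joined to N9 by a double bond. N9, the middle atom, carries a second methyl group and a formal positive charge. N1, at the other end of the chain, carries a formal negative charge and a cyclopropyl group.

Now the alkene. It is a ring of five atoms, four carbons and one oxygen, and its double bond is C7-C2. Each of these two carbons carries one hydrogen, but their ring neighbours differ: C7 is bonded to the ring oxygen, and C2 is bonded to a ring methylene group.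

What changes on the way to the right? Two bonds form, N6-C7 and N1-C2. So the methyl-bearing nitrogen N6 goes onto the carbon that bears the oxygen, and the cyclopropyl-bearing nitrogen N1 goes onto the carbon that bears the methylene group. No bond breaks as drawn. N6-N9 drops to a single bond, and C7-C2 drops to a single bond. N9-N1 is drawn as a single bond on each side of the arrow, and the formal charges on N9 and N1 are gone in the product.

Look at the product, then. The three nitrogens still stand in a row, each with its group: methyl on N6, methyl on N9, cyclopropyl on N1. The oxygen ring is still there, and C2 and C7 are now stereocentres as drawn.

And between the two ends? At the saddle point the reacting atoms N6, N9, N1, C2 and C7 form a ring of five atoms, and the shape is exo. How far have the two new bonds come at that point, and where does this step stand among its like?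

At B3LYP-D3(BJ)/def2-SVP in the gas phase: electronic energies, counted from the complex of the two partners; a bond's progress is the share made of its change in Wiberg bond order between the path's two ends. 22.3 kcal/mol is the barrier, -25.1 kcal/mol the reaction energy. The saddle point has N6-C7 at 2.08 Å (bond order 0.39) and N1-C2 at 2.27 Å (bond order 0.35). The 45 steps of its class, computed alike, have a median of 39% for how far the two forming bonds have come at the saddle point, and eight of ten lie between 35% and 41%; here it is 38% on the mean: this step lies inside that span. These steps split at their median reaction energy, -26.9 kcal/mol: the more downhill half has its saddle points at a median of 38%, the other half at 40%: in this class the bonds have come less far at the saddle points of the more downhill steps; this step is of the less downhill half. Beside two other classes computed alike, from the most downhill on, each with its median reaction energy and the median of how far the bonds have come at its saddle points: 258 steps of the kind a 1,3-dipolar cycloaddition of an azomethine ylide to an alkene: -43.0 kcal/mol, 27%; this step's own class, 45 steps: -26.9 kcal/mol, 39%; 210 steps of the kind an electrocyclic ring opening of a cyclobutene: -9.5 kcal/mol, 45%. Within 4 points of the median of this step's class: there lie eight of ten or more of its steps, and so much a next step of the class has to allow for; less far the more downhill that next step is.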